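The reaction as drawn is `CCC(=O)c1cccn1[C@H]1C[C@@H](C[C:6]#[CH:7])OC1=O.Fc1ccc(C[N:1]=[N+:8]=[N-:2])cc1>>CCC(=O)c1cccn1[C@H]1C[C@@H](C[c:6]2[cH:7][n:1](Cc3ccc(F)cc3)[n:8][n:2]2)OC1=O`. What sits on the reacting atoms? In the substrate, C7 carries only its hydrogen. C6 carries a methylene group, and that group links the alkyne to a lactone ring. The lactone ring has five atoms, and its carbon next to the carbonyl holds the nitrogen of a pyrrole ring with a propanoyl group on it. In the fluorobenzyl azide, N1 carries the benzylic methylene group, N8 is the central nitrogen with a formal positive charge, and N2 is the terminal nitrogen with a formal negative charge.

The labels settle which atoms meet: C7-N1 forms, and C6-N2 forms. In the product, C6, C7, N1, N8 and N2 all belong to one ring. As drawn, the step is a cycloaddition of an azide to a terminal alkyne that gives the 1,4-triazole.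

The drawing leaves the rest open. How far apart are the joining atoms at the transition state? How much bond is present there, and how much of the multiple bonds in the reactants remains? What does the step cost, and where does it end? The origin of energies and coordinates is OrbMol v2, which is a neural network potential. The potential aims to copy ωB97M-V/def2-TZVPD. Energies and geometries both include a correction from a small network trained on related steps at the potential's target DFT level.

Take the distances. C7-N1 at the saddle point, 2.14 Å, and C6-N2, 2.15 Å, are about the same. Set against these stand a C7-N1 distance of 1.35 Å at the product end and a C6-N2 distance of 1.36 Å at the path's end.

A distance is one measure, and a sceptic wants a second. GFN2-xTB supplied both the charges and the Wiberg bond orders. How much bond is there between the joining atoms? The computation returns a bond order of 0.25 for C7-N1 in the transition structure and a bond order of 0.26 for C6-N2.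

In the reactants, C7-C6 is drawn as a triple bond, and N1-N8 and N8-N2 as double bonds. What remains of them at the transition state? The computed structure shows a bond order of 2.59 for C7-C6 in the transition state, a bond order of 1.47 for N1-N8 and a bond order of 2.08 for N8-N2.

Lengths and bond orders carry no energy, and the energy questions are the ones left. To fix the terms, the zero is the complex of both partners, with gas-phase electronic energy.

How high is the climb? The calculation arrives at an activation barrier of 23.8 kcal/mol. And where does the step end? The step closes with a reaction energy of -72.2 kcal/mol from the first minimum to the last. A single arrangement and conformer of the partners was followed, and a lower one may exist.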